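The forecaster could see two drawn reactants and two drawn products, the list of bonds that change, and nothing else: no geometry, no energy, no bond order. The reactants are `CC=O` and `C=C(C)OO`, with labels `C[CH:8]=O` and `C=[C:5](C)[O:7]O`. The products are `C=[CH:5]C` and `C[C:8](=O)[O:7]O`. In the aldehyde, C8 is the carbonyl carbon and carries H8. In the hydroperoxide, C5 is the alkene carbon that bears the methyl group and the inner peroxide oxygen O7. Between the two drawings C8-H8 breaks and C5-O7 breaks, while C5-H8 forms and O7-C8 forms. The reacting atoms C5, O7, C8 and H8 make a ring of four atoms at the transition state.

From this ring the forecaster reasoned toward the barrier. It reasoned that so small a ring would give poor overlap at the new bonds while the old ones were partly intact, and that this should make the barrier high. The forecaster thought the groups would help only a little. In the forecaster's view the carbonyl group should let the new bond at C8 gain from conjugation. The forecaster argued that the bond from C5 to O7 would be costly to cleave, since it was thought to be strengthened by conjugation with the double bond. The forecaster judged that the small ring would outweigh any help from the stability of the products.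

On geometry, the forecaster expected C5-O7 to be stretched considerably beyond a normal length. It expected C8-H8 to be elongated too, with the hydrogen pictured roughly between the two carbons. The forecaster reasoned that bond breaking and bond making would be comparably advanced, and that the transition state should therefore be central.

Bond orders (Wiberg, IAO basis) and IAO charges are ours, at B3LYP-D3(BJ)/def2-SVP on the geometries of the RGD1 data set. The saddle point and the energies are that set's own: electronic energies at B3LYP-D3/TZVP in the gas phase, each side as the set optimised it, each molecule on its own. The set assigned the saddle point to this reaction with a trained classifier, and it reports no path followed from it at a DFT level.

The geometry of the four-atom ring comes before the energies. For the hydrogen that the aldehyde gives up, the optimised saddle point has C8-H8 at 1.30 Å at the transition state. On that bond, the forecast of 1.35 Å for C8-H8 is 0.05 Å longer than the calculated value and counts as a hit. The same hydrogen sits opposite the alkene carbon, with C5-H8 at 1.36 Å. On the oxygen side of the ring the structure shows C5-O7 at 1.92 Å. The forecast of 1.90 Å for C5-O7 is 0.02 Å shorter than the calculated value and counts as a hit. The new acyl-oxygen contact closes the ring, with O7-C8 at 1.80 Å.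

Lengths of bonds to hydrogen and bonds to oxygen are awkward to set side by side, and bond orders put all four on one scale. The two breaking bonds can be read as a pair: the bond order of C8-H8 at the transition state, 0.47, is larger than that of C5-O7, 0.39. For the two forming bonds, the bond order of O7-C8 at the transition state, 0.49, is larger than that of C5-H8, 0.42. Each bond's share of its own change between the reactant and product drawings says how far it has come. Among the breaking bonds, C8-H8 has made 48% of its change in bond order at the transition state, and C5-O7 has made 61% of its change in bond order. Among the forming bonds, C5-H8 has made 44% of its change in bond order, and O7-C8 has made 44% of its change in bond order. At the alkene carbon, C5-O7 is further along than C5-H8 at the transition state. For the ring as a whole, on average the four forming and breaking bonds stand at 50% of their change in bond order at the transition state, and the analysis assigns a synchronicity of 0.92 at the transition state. As to where the saddle point sits between the two sides, the blind forecast that the transition state would be central holds: the transition state is central.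

Now the energies. The exchange of partners has a reaction energy that comes to -17.5 kcal/mol. For the way back, from propene and the peracid, there is an 83.7 kcal/mol reverse barrier above the separate products. In the forward direction the calculation finds a barrier above the separate reactants that comes to 66.2 kcal/mol. Concerning this height, the blind forecast of 56.0 kcal/mol for the barrier lies 10.2 kcal/mol under the calculated value.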